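The structures as drawn already fix what this step has to do. In the reactant `CN1[CH:8]2[N:6]=[C:9](N)[C:1]12N` the carbon C1 carries an amino group and is bonded to the methyl-bearing ring nitrogen, to C8 and to C9. C8 holds one hydrogen and is bonded to that same nitrogen and to N6. C9 carries the second amino group and is drawn with a double bond to N6. Two small rings thus share the C1-C8 bond: a three-membered one made of C1, C8 and the methylated nitrogen, and a four-membered one made of C1, C8, N6 and C9. In the product `Cn1[cH:8][n:6][c:9](N)[c:1]1N` the same five ring atoms make up one five-membered ring, with both amino groups and the methyl group on the atoms that held them at the start.

Only one bond disappears from the drawing. The shared bond C1-C8 breaks, and the two small rings open into the single ring of the product. At the saddle point the reacting atoms C1 and C8 form a ring of three atoms with the bridging nitrogen. No atom migrates and no new bond between atoms is drawn.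

The question that a review has to put to such a case concerns the number attached to it. How high is the barrier to this ring opening, and by how much does that number move when the energies are taken at other levels on the stationary points already found? The convention comes in here: the level is B3LYP-D3(BJ)/def2-SVP in the gas phase and the energies are given in electronic energy, unless something else is named; a barrier is counted from the minimum at the reactant end of the path.

The shifts are taken in turn, beginning with the level closest in name to that of the geometries. In the calculation, set against B3LYP-D3(BJ)/def2-SVP, B3LYP/def2-SVP//B3LYP-D3(BJ)/def2-SVP moves the barrier, counted from the minimum at the reactant end of the path, by 0.0 kcal/mol, which counts as about the same, both in electronic energy in the gas phase. For the next level, set against B3LYP-D3(BJ)/def2-SVP, M06-2X/def2-TZVP//B3LYP-D3(BJ)/def2-SVP raises the barrier, counted from the minimum at the reactant end of the path, by 2.4 kcal/mol, both in electronic energy in the gas phase. For the last of the three, set against B3LYP-D3(BJ)/def2-SVP, ωB97M-V/def2-TZVP//B3LYP-D3(BJ)/def2-SVP raises the barrier, counted from the minimum at the reactant end of the path, by 2.2 kcal/mol, both in electronic energy in the gas phase.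

What these shifts mean in absolute terms is seen from the barriers themselves, given in the same order of levels. The calculation gives that, with the saddle point and the minima on both sides kept as optimised at B3LYP-D3(BJ)/def2-SVP, the barrier in electronic energy above the minimum at the reactant end of the path in the gas phase comes to 25.0 kcal/mol at B3LYP-D3(BJ)/def2-SVP, 25.0 kcal/mol at B3LYP/def2-SVP, 27.4 kcal/mol at M06-2X/def2-TZVP and 27.1 kcal/mol at ωB97M-V/def2-TZVP.

How much energy does the opening release? At the level of the geometries the calculation gives a -66.9 kcal/mol reaction energy in electronic energy between the minima at the two ends of the path at B3LYP-D3(BJ)/def2-SVP in the gas phase. The single points then give a -66.5 kcal/mol reaction energy in electronic energy between the minima at the two ends of the path at B3LYP/def2-SVP//B3LYP-D3(BJ)/def2-SVP in the gas phase. Next comes a -61.9 kcal/mol reaction energy in electronic energy between the minima at the two ends of the path at M06-2X/def2-TZVP//B3LYP-D3(BJ)/def2-SVP in the gas phase. The series closes with a -60.8 kcal/mol reaction energy in electronic energy between the minima at the two ends of the path at ωB97M-V/def2-TZVP//B3LYP-D3(BJ)/def2-SVP in the gas phase.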